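`FC(F)(F)[C:4]([CH:7]=[CH2:6])=[CH2:9].O=C1C=C(Cl)C(=O)[CH:3]=[CH:8]1`

What does one group on C4 do to the barrier of this ring closure, and what at the transition state goes with it?

I start by writing the reaction down for the trifluoromethyl member: `FC(F)(F)[C:4]([CH:7]=[CH2:6])=[CH2:9].O=C1C=C(Cl)C(=O)[CH:3]=[CH:8]1>>O=C1C=C(Cl)C(=O)[C@H:3]2[CH2:9][C:4](C(F)(F)F)=[CH:7][CH2:6][C@@H:8]12`. The diene here is `C=CC(=C)C(F)(F)F` and its partner is the chlorinated ring `O=C1C=CC(=O)C(Cl)=C1`. The fluoro member swaps the diene for `C=CC(=C)F`. The ring partner stays as it is, and so do the atom labels.

Now I read the atoms. C6 and C9 are the two ends of the diene, and C7 and C4 are its two inner carbons. C3 and C8 are the ring carbons of the double bond that reacts. Two bonds form: C6-C8 and C9-C3. The new ring holds C3, C9, C4, C7, C6 and C8, six atoms. In the drawn product, C6-C7 drops to a single bond, C4-C9 drops to a single bond, and C8-C3 drops to a single bond. C7-C4 rises to a double bond.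

Where does the varied group sit? On C4, an inner carbon. C4 forms no new bond itself, but it is bonded directly to C9, and C9 does form one. So the change stands next to a reacting atom, and I settle on that.

That leaves three open questions. How high is the barrier in each member? Does C9-C3, beside the group, stand apart from C6-C8 at the transition state? What charge sits on C9?

Energies need a footing: the level is ωB97M-V/def2-TZVP//B3LYP-D3(BJ)/def2-SVP in the gas phase and the energies are given in electronic energy, unless something else is named; a barrier is counted from the separated molecules. The members are compared by their exo transition states, and the endo ones are left out. In the calculation, from the fluoro member to the trifluoromethyl member the barrier in electronic energy above the separated molecules at ωB97M-V/def2-TZVP//B3LYP-D3(BJ)/def2-SVP in the gas phase goes down by 2.2 kcal/mol, from 17.2 kcal/mol to 15.0 kcal/mol.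

Now I look inside each transition state. I fix my terms for this: by bond order is meant the Wiberg bond order in the IAO basis, by charge the IAO charge, at B3LYP-D3(BJ)/def2-SVP. As for the place on the path, the transition state is early in both members.

I take C9-C3 now, the bond beside the varied group, and set it against C6-C8. In the fluoro structure, C6-C8 at the transition state of the fluoro member, 2.26 Å, and C9-C3, 2.24 Å, are about the same. On progress, C9-C3 and C6-C8 are about equally far along at the transition state of the fluoro member. Turning to the other member, C9-C3 and C6-C8 are about equally far along at the transition state of the trifluoromethyl member. Side by side, the two members are about the same in the C6-C8 distance, the C9-C3 distance, the charge on C6, the charge on C8 and the charge on C3, all at the transition state.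

Where does each step end? The reaction energy in electronic energy between the separate, relaxed molecules of the two sides at ωB97M-V/def2-TZVP//B3LYP-D3(BJ)/def2-SVP in the gas phase for the trifluoromethyl member, -47.9 kcal/mol, is lower than that for the fluoro member, -44.9 kcal/mol.

I turn to C9 itself, the carbon bonded to C4. What does it carry at the transition state? The charge on C9 at the transition state of the fluoro member, -0.29 e, is more negative than that at the transition state of the trifluoromethyl member, -0.22 e.

Does the charge on C9 go along with the barrier here?

In this pair the lower barrier in electronic energy above the separated molecules at ωB97M-V/def2-TZVP//B3LYP-D3(BJ)/def2-SVP in the gas phase goes with the less negative charge on C9 at the transition state.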